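Which groups sit on the reacting atoms of this step? It is drawn as `CC[N+:5](N)([O-:7])[CH3:8]>>CC[N:5](N)[O:7][CH3:8]`.

Sorted by what happens to the bonds, this step stands with steps that start from one molecule, from a public data set, recomputed alike, in which likewise a carbon-oxygen bond forms and a carbon-nitrogen bond breaks. Membership goes by the changing bonds and by which of them share an atom, not by what else the molecule bears; the largest member has 10 non-hydrogen atoms.

What does the reactant hold at N5? This nitrogen carries a formal positive charge and four substituents: an ethyl group, an amino group, the methyl carbon C8 and the oxygen O7. The molecule as a whole is neutral.

What do the other two reacting atoms bear? O7 carries the formal negative charge and is bonded to N5 alone. C8 bears three hydrogens, and its one bond to a heavier atom runs to N5. Both O7 and C8 are neighbours of N5, and no bond joins them in the reactant.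

Which bonds change? Two bonds change, one breaking and one forming. C8-N5 breaks and C8-O7 forms, so the methyl group passes from N5 to the neighbouring O7.

What is new in the product? The new C8-O7 bond makes O7 the oxygen of a methoxy group, bonded to both N5 and C8. N5 now bears three substituents, and neither N5 nor O7 carries a formal charge.

Gas phase, electronic energies, barriers from the minimum at the reactant end of the path; the geometries come from B3LYP-D3(BJ)/def2-SVP.

This step's barrier reads 60.8 kcal/mol at B3LYP/def2-SVP and 61.4 kcal/mol at B3LYP-D3(BJ)/def2-SVP, a move by +0.6 kcal/mol. Among the 145 steps of its class computed alike the median move is +0.8 kcal/mol; between +0.2 kcal/mol and +1.2 kcal/mol lie eight of ten: this step lies inside that span. Take the barrier at B3LYP/def2-SVP of a next step computed alike and add the median of its class; the barrier at B3LYP-D3(BJ)/def2-SVP should lie within 0.6 kcal/mol of that: it held in eight of ten or more of these steps. With nothing added this step's barriers at B3LYP/def2-SVP and at B3LYP-D3(BJ)/def2-SVP lie 0.6 kcal/mol apart; with the median added the sum reads 61.6 kcal/mol and misses by 0.2 kcal/mol: within the allowance. This step is one of the 145 steps counted.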